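Look at the two structures with me. The forecaster thought at once of a ring closure between a four-carbon unit and a two-carbon unit. Before we follow that thought, fix the names: partner A is `[CH2:6]=[CH:8][C:1](=[CH2:2])C`, which bears C1, C2, C6 and C8, and partner B is `CO/[CH:3]=[CH:5]/[N+](=O)[O-]`, which bears C3 and C5. Here is the whole change with its labels: `C[C:1]([CH:8]=[CH2:6])=[CH2:2].CO/[CH:3]=[CH:5]/[N+](=O)[O-]>>CO[C@@H:3]1[CH2:6][CH:8]=[C:1](C)[CH2:2][C@H:5]1[N+](=O)[O-]`. What can you read off the drawing yourself? C6-C3 forms and C2-C5 forms, so a six-membered ring appears in the product. C8-C1 rises to a double bond. C6-C8 drops to a single bond, C1-C2 drops to a single bond, and C3-C5 drops to a single bond. The methyl group stands on C1, the methoxy group on C3 and the nitro group on C5.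

Now the reasoning from the structures alone. The forecaster reasoned that the nitro group pulls electron density out of the alkene, and it reasoned that the methoxy group pushes density back and partly cancels that pull. The alkene was thought to be less reactive than one with the nitro group alone. The forecaster argued that the pairing of C2 with C5 is the less favourable one for this diene, and it thought that this would push the barrier up. It reasoned that joining two molecules would cost entropy as well. What of the geometry? The forecaster pictured C6 reaching toward C3, where the acceptor orbital of the alkene should be largest. The contact between C6 and C3 was expected to be the shorter of the two at the saddle point. The forecaster thought that negative charge growing on C5 would be steadied by the nitro group, so that C2-C5 should stay longer. Where on the way would the saddle point stand? The forecaster judged that it would be central.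

Turn to the calculation, geometry at the start. The reacting atoms form a ring of six atoms at the transition state, in the exo shape, and the path runs in one stage. How long is the contact at the methoxy-bearing carbon? The optimised saddle point has C6-C3 at 2.10 Å at the transition state. The forecast of 2.15 Å for C6-C3 came out 0.05 Å too long, which counts as a hit. And the contact at the nitro-bearing carbon? There the same structure shows C2-C5 at 2.30 Å. For this second distance, the forecast of 2.45 Å for C2-C5 came out 0.15 Å too long, which counts as a hit.

How far have the bonds come? You need a definition here: by bond order is meant the Wiberg bond order in the IAO basis, by charge the IAO charge, at B3LYP-D3(BJ)/def2-SVP. By that measure C6-C3 stands at 43% of its change in bond order at the transition state, and C2-C5 stands at 33% of its change in bond order. In the calculation the two forming bonds have made 38% of their change in bond order on average. On the place of the saddle point along the way, the blind forecast that the transition state would be central does not hold: the transition state is early.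

How high is the climb? A convention is needed for that: unless something else is named, an energy here is a free energy (low modes after Grimme, 1 atm) at ωB97M-V/def2-TZVP on geometries from B3LYP-D3(BJ)/def2-SVP in the gas phase, and a barrier is counted from the separated molecules. The computed path has a barrier in free energy (low modes after Grimme, 1 atm) above the separated molecules at ωB97M-V/def2-TZVP//B3LYP-D3(BJ)/def2-SVP in the gas phase that comes to 38.5 kcal/mol. As to that height, the blind forecast of 29.0 kcal/mol for the barrier in free energy (low modes after Grimme, 1 atm) above the separated molecules at ωB97M-V/def2-TZVP//B3LYP-D3(BJ)/def2-SVP in the gas phase came out 9.5 kcal/mol too low.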